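Which bonds change in the step `[CH2:9]=[S+:7][O-:1].CO[CH:4]=[CH2:3]>>CO[C@H:4]1[O:1][S:7][CH2:9][CH2:3]1`, and how high is its barrier?

Two new bonds have to be made: C9-C3 forms and O1-C4 forms. Two drawn double bonds change as well: C9-S7 drops to a single bond and C3-C4 drops to a single bond. S7-O1 is drawn as a single bond on both sides of the arrow. No atom leaves, and every hydrogen stays on the carbon that bears it.

Now the partners, read from the drawings. `[CH2:9]=[S+:7][O-:1]` is a chain of three heavy atoms, C9, S7 and O1, with a formal positive charge on S7 and a formal negative charge on O1. Its two ends, the methylene carbon C9 and the oxygen O1, are the atoms that take up new bonds, and S7 stays in the middle. `[CH2:3]=[CH:4]OC` has a carbon-carbon double bond with two different ends: C3 is a methylene end, and C4 bears the methoxy group and one hydrogen.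

The pairing as drawn is end to end: C9 bonds to C3, and O1 bonds to C4. So C4, the carbon with the methoxy group, ends up bonded to two oxygens, O1 and the methoxy oxygen. In the product `CO[C@@H:4]1[CH2:3][CH2:9][S:7][O:1]1` the atoms have closed into a five-membered ring, running C4, O1, S7, C9, C3 and back to C4. The product is drawn neutral, with S7 bonded to O1 and C9. C9 and C3 are now neighbouring ring methylene groups, and C4 is a stereocentre, drawn with one configuration.

At the transition state the reacting atoms form a ring of five atoms, and its shape is exo. What does it cost to reach that saddle point?

No structure was relaxed in a solvent: each number there rests on single points at the gas-phase geometries and is set against the gas phase; energies are electronic, at B3LYP-D3(BJ)/def2-SVP, the barrier counted from the complex of the two partners; 0.5 kcal/mol or less counts as about the same.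

For this exo saddle point the calculation finds a barrier of 11.6 kcal/mol in the gas phase.

In the conductor-like model acetonitrile lowers the barrier by 0.7 kcal/mol and toluene lowers it by 0.3 kcal/mol: the second counts as about the same as in the gas phase.

In SMD acetonitrile lowers the barrier by 1.7 kcal/mol and toluene lowers it by 1.4 kcal/mol.

The two continuum models part most for toluene: SMD gives a barrier 1.1 kcal/mol lower than the conductor-like model.

The charges are IAO charges.

The labelled atoms are C9, S7 and O1 of the three-atom chain and C3 and C4 of the carbon-carbon double bond; at them C9-C3 forms, O1-C4 forms, C9-S7 drops to a single bond and C3-C4 drops to a single bond, while S7-O1 is drawn single on both sides.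

Signs aside, the labelled atoms bear 0.33 e less charge at the transition state than at the reactant end of the path.

In every 100 steps computed alike whose labelled atoms bear over 0.10 e less charge, signs aside, at the transition state, acetonitrile in the conductor-like model lowers the barrier in 31, raises it in 33 and leaves it about the same in 36: this step belongs to the 31 with the lower barrier; in SMD acetonitrile lowers this step's barrier. On the same geometries the more reliable ωB97M-V/def2-TZVP gives this step a gas-phase barrier of 18.9 kcal/mol.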